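`CC(=O)[N-:3]/[N+:2](C)=[N:1]/C.c1cncc([C:4]#[CH:6])c1`

The bonds to be made are N1-C4 and N3-C6, in the reaction as drawn: `CC(=O)[N-:3]/[N+:2](C)=[N:1]/C.c1cncc([C:4]#[CH:6])c1>>CC(=O)[N:3]1[N:2](C)[N:1](C)[C:4](c2cccnc2)=[CH:6]1`. The step drawn here, read from left to right, is a 1,3-dipolar cycloaddition of an azimine to an alkyne.

The three nitrogens of `C/[N:1]=[N+:2](\C)[N-:3]C(C)=O` form a chain running from N1 through N2 to N3. N1 carries a methyl group and is drawn with a double bond to N2, which carries another methyl group and the formal positive charge. N3 carries an acetyl group, bound through its carbonyl carbon, and the formal negative charge. In `[CH:6]#[C:4]c1cccnc1` the alkyne is C4-C6: C4 stands on a pyridine ring, at the carbon meta to the ring nitrogen, and C6 carries a hydrogen. N1, the end with the methyl group, bonds to C4, the alkyne carbon with the pyridine ring; N3, the end with the acetyl group, bonds to C6, the alkyne carbon with the hydrogen. N1-N2 drops to a single bond. C4-C6, a triple bond in the alkyne, stands as a double bond in `CC(=O)[N:3]1[CH:6]=[C:4](c2cccnc2)[N:1](C)[N:2]1C`. That product is a five-membered ring of N3, N2, N1, C4 and C6, and each of its three nitrogens has three single bonds and no formal charge.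

A solvent model enters by single points alone, on the geometries optimised in the gas phase; a barrier is counted from the separated molecules; every barrier here is an electronic energy at B3LYP-D3(BJ)/def2-SVP. This step has a barrier of 4.5 kcal/mol in the gas phase and one of 7.8 kcal/mol in a conductor-like polarizable continuum model of acetonitrile, a shift of +3.3 kcal/mol with the change of medium. Looking at all 406 counted steps of this class, this change of medium moves the barrier by +3.6 kcal/mol in the median; +1.4 kcal/mol to +5.9 kcal/mol covers eight of ten steps; this step is one of the counted; it lies within that span. Should a further step of the class come up, the barrier in the gas phase plus 3.6 kcal/mol serves as the estimate of the one in the conductor-like model of acetonitrile; the margin that goes with the estimate is 2.3 kcal/mol, the farthest that the span runs from its median; what the margin covers is the shift's spread among the counted steps, not a model's error; the margin of this class is larger than half of its median shift (2.3 kcal/mol against 3.6 kcal/mol): in eight of ten counted steps the barrier shifts the same way, by +1.4 kcal/mol at one end and +5.9 kcal/mol at the other. On the present step 4.5 kcal/mol plus 3.6 kcal/mol comes out at 8.1 kcal/mol; computed in the conductor-like model of acetonitrile, the barrier is 7.8 kcal/mol; the gap, 0.3 kcal/mol, lies inside the margin; had nothing been added, 3.3 kcal/mol would lie between the two.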